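`CS[C:5](=[S:4])[O:8][C:6]1(C(F)F)CCCC[CH2:1]1>>CS[C:5]([SH:4])=[O:8].FC(F)[C:6]1=[CH:1]CCCC1`

`CS[C:5](=[S:4])[O:8][C:6]1(C(F)(F)F)CCCC[CH2:1]1>>CS[C:5]([SH:4])=[O:8].FC(F)(F)[C:6]1=[CH:1]CCCC1`

One class holds both reactions shown: taken from left to right as drawn, either one is a Chugaev elimination.

The two reactions differ at one place: C6 carries a difluoromethyl group in the difluoromethyl member and a trifluoromethyl group in the trifluoromethyl member. A fluorine atom of the one group stands where the other group has a hydrogen atom. Each left-hand side is one molecule, built on a saturated six-membered carbon ring. Ring atom C6 bears the changed group and O8, and O8 links the ring to C5, a thiocarbonyl carbon that is double-bonded to S4 and also carries a methylsulfanyl group. The neighbouring ring atom C1 bears H1. Each right-hand side is two molecules. One, identical in both members, holds C5, O8, S4, H1 and the methylsulfanyl group. The other is a cyclohexene ring that holds C1, C6 and the changed group. The right-hand side has the new bond H1-S4. The bonds H1-C1 and C6-O8 are gone. C1-C6 rises to a double bond, O8-C5 rises to a double bond, and C5-S4 drops to a single bond. On both sides the changed group sits directly on C6, an atom whose bonds change. C1 stands next to C6 on both sides, as O8 does on the left-hand side. C5, S4 and H1 lie further off from the group on the left-hand side, and on the right-hand side they belong to the other molecule.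

The same structures, optimised at B3LYP-D3(BJ)/def2-SVP, are used for both kinds of energy, and the harmonic frequencies come from that level; the four reaction energies are computed at B3LYP-D3(BJ)/def2-SVP for the gas phase; a reaction energy is, for both members, the difference between the separate, relaxed molecules of the two sides, left-hand side subtracted from right-hand side; reaction energies are ranked with their signs, the more negative being the lower, and not ranked at 1.0 kcal/mol or less apart; in the free energies the temperature is 298.15 K and each molecule is an ideal gas at 1 atm; two product molecules have more free motion than the one reactant had, and only the free energy counts that gain of entropy.

In electronic energy, 6.7 kcal/mol is computed as the reaction energy of the difluoromethyl member, 7.6 kcal/mol as that of the trifluoromethyl member: a difference of 0.9 kcal/mol, too close to call.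

The difluoromethyl member has a reaction energy of -12.2 kcal/mol in free energy, the trifluoromethyl member one of -11.0 kcal/mol; the difluoromethyl member's reaction energy is the lower of the two, by 1.2 kcal/mol.

Run the trifluoromethyl member's reaction forwards and the difluoromethyl member's backwards, on paper: the energy of that exchange is the trifluoromethyl member's reaction energy less the difluoromethyl member's.

As the kind of energy changes, the difluoromethyl member's reaction energy shifts by -18.9 kcal/mol, the trifluoromethyl member's by -18.6 kcal/mol: the difference goes from +0.9 kcal/mol to +1.2 kcal/mol, a change of 0.3 kcal/mol.

The count for this class covers 124 pairs built from 141 reactions: a pair's difference changes by a median of 0.6 kcal/mol, against 18.4 kcal/mol for a reaction energy alone, both as sizes; in eight pairs out of ten the change is 1.0 kcal/mol or less; a lower member is named in electronic energy in 96 pairs; in free energy that member stays lower in 85, gives way in none, and the call is too close in 11; this pair is one of the pairs counted for the class.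

If a further pair from the class is to be judged, no correction is applied: the difference in electronic energy is taken over in free energy, and eight times out of ten that misses by 1.0 kcal/mol or less; of the 96 ranked pairs the ranking survives in 85; for a single reaction energy the median shift is 18.4 kcal/mol: at least twice a difference's 0.6 kcal/mol; whether the harmonic treatment is right in itself, these counts do not say.

This pair's own difference changes by 0.3 kcal/mol between the two settings, within the rule's 1.0 kcal/mol; no ranking can be given in electronic energy; in free energy the difluoromethyl member is the lower.

How often such an estimate holds was counted on some computed cases of the class; for further cases it may hold less often.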